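The bonds to be made and broken come straight from the atom labels of the reaction as drawn: `C[S@@:8](=[O:1])[C:4](C)(c1ccc([N+](=O)[O-])cc1)[CH3:9]>>C[S:8][OH:1].C[C:4](c1ccc([N+](=O)[O-])cc1)=[CH2:9]`. As drawn, from left to right, this step is a sulfoxide syn elimination.

H9-O1 is the one new bond on the product side. H9-C9 breaks and C4-S8 breaks, and these two bonds are gone from the reactant. H9 passes from C9 to O1. C9-C4 rises to a double bond.

The reactant, `C[S@@:8](=[O:1])[C:4](C)([CH3:9])c1ccc([N+](=O)[O-])cc1`, is a sulfoxide. Its S8 carries a methyl group, O1 and C4, and it is drawn with a defined configuration. C4 carries S8, C9, a methyl group of its own and a benzene ring with a nitro group para to C4. C9 is a methyl carbon with three hydrogens, and H9 is one of them.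

The product side holds two separate molecules. One of them, `C[S:8][OH:1]`, is methanesulfenic acid: S8 carries its methyl group and O1, and O1 carries the former H9. The sulfur-oxygen bond is drawn double in the reactant and single in this product, and S8 has no drawn configuration here. The other, `[CH2:9]=[C:4](C)c1ccc([N+](=O)[O-])cc1`, is an alkene. Its C4 carries a methyl group and the nitro-bearing benzene ring, and its C9 is a terminal methylene carbon with two hydrogens.

By reaction energy is meant the difference between the separate, relaxed molecules of the two sides; one set of geometries, optimised at B3LYP-D3(BJ)/def2-SVP, serves both levels; electronic energies in the gas phase are used throughout. This step's reaction energy reads 2.1 kcal/mol at B3LYP/def2-SVP and 11.9 kcal/mol at B3LYP-D3(BJ)/def2-SVP, a shift of +9.8 kcal/mol. Among the 121 steps counted for this class, the median shift is +8.4 kcal/mol and eight of ten fall between +6.2 kcal/mol and +11.4 kcal/mol; this step, one of those counted, lies inside that span. With a further step of this class in hand, the estimate of the reaction energy at B3LYP-D3(BJ)/def2-SVP is the value at B3LYP/def2-SVP plus 8.4 kcal/mol, usually to within 3.0 kcal/mol (how far that span reaches from its median); that margin is on the change of level alone. Worked on this step, 2.1 kcal/mol plus 8.4 kcal/mol makes 10.5 kcal/mol; the value computed at B3LYP-D3(BJ)/def2-SVP is 11.9 kcal/mol; the two values lie 1.4 kcal/mol apart, inside the margin; if the 8.4 kcal/mol is left out, the gap comes to 9.8 kcal/mol.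

How often such an estimate holds was counted on some computed cases of the class; for further cases it may hold less often.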